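`CC(C)[C:1]#[N+:6][O-:9].C[C:5](C)=[CH2:7]`

C1-C7 and O9-C5 are the two new bonds to make, and no atom leaves its partner anywhere on the drawing: `CC(C)[C:1]#[N+:6][O-:9].C[C:5](C)=[CH2:7]>>CC(C)[C:1]1=[N:6][O:9][C:5](C)(C)[CH2:7]1`. The step drawn here, read from left to right, is a 1,3-dipolar cycloaddition of a nitrile oxide to an alkene. On the left is the nitrile oxide `CC(C)[C:1]#[N+:6][O-:9]`: C1 bears an isopropyl group and is triple-bonded to N6, N6 carries a formal plus charge, and O9, bonded to N6, carries a formal minus charge. Its partner is the alkene `[CH2:7]=[C:5](C)C`, isobutene, with a double bond between C5 and C7. C5 bears two methyl groups, and C7 is the methylene end, with two hydrogens. On the right stands one neutral molecule, `CC(C)[C:1]1=[N:6][O:9][C:5](C)(C)[CH2:7]1`, with no formal charges and a five-membered ring of C1, N6, O9, C5 and C7. The new C1-C7 bond joins the isopropyl-bearing carbon to the methylene end, and the new O9-C5 bond joins the oxygen to the carbon with the two methyl groups. C1-N6 is a triple bond on the left and a double bond on the right. C7-C5 drops to a single bond. All energies are electronic energies in the gas phase; the geometries come from B3LYP-D3(BJ)/def2-SVP and stay the same at both levels; a reaction energy is the difference between the separate, relaxed molecules of the two sides. This step's reaction energy is -45.0 kcal/mol at B3LYP-D3(BJ)/def2-SVP and -39.8 kcal/mol at B3LYP-D3(BJ)/def2-TZVP, a shift of +5.2 kcal/mol. In this class, with 1,539 steps counted, the median shift is +4.4 kcal/mol, with eight of ten between +3.3 kcal/mol and +5.6 kcal/mol; this step, one of those counted, lies inside that span. For a further step of this class, add 4.4 kcal/mol to its reaction energy at B3LYP-D3(BJ)/def2-SVP to estimate the one at B3LYP-D3(BJ)/def2-TZVP, usually to within 1.2 kcal/mol (how far that span reaches from its median); the margin is on the shift between the two levels alone, not on how accurate either level is. Applied to this step, the rule turns -45.0 kcal/mol into -40.6 kcal/mol (plus 4.4 kcal/mol); the value computed at B3LYP-D3(BJ)/def2-TZVP is -39.8 kcal/mol, 0.8 kcal/mol away, inside the margin.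

How often such an estimate holds was counted on some computed cases of the class; for further cases it may hold less often.

This step's reaction energy is better taken from ωB97M-V/def2-TZVP, which on the same geometries gives -51.1 kcal/mol.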